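In the diene `FC(F)(F)/[CH:5]=[CH:6]/[CH:7]=[CH2:1]` a trifluoromethyl group sits on C5, while the other terminus, C1, is an unsubstituted methylene end. In the dienophile `C=CC(=O)[CH:9]=[CH2:4]` the reacting double bond C4-C9 has a methylene end at C4, and C9 is attached to the carbonyl carbon, which carries a second vinyl group on its other side. The product `C=CC(=O)[C@@H:9]1[C@@H:5](C(F)(F)F)[CH:6]=[CH:7][CH2:1][CH2:4]1` is a cyclohexene in which C9 and C5 are neighbours, so the ketone substituent and the trifluoromethyl group stand on adjacent ring carbons. Reading the two sides against each other gives the bond changes. C1-C4 forms and C5-C9 forms. C1-C7, C6-C5 and C4-C9 each drop to a single bond. C7-C6 rises to a double bond. At the saddle point the reacting atoms form a ring of six atoms; the diene is s-cis and the approach is exo. The saddle point and the minima on both sides were optimised at B3LYP-D3(BJ)/def2-SVP in the gas phase; every other level named below is a single point on those geometries.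

How high is the barrier of this step, and how does its value depend on the level at which the energy is evaluated? For what comes next, energies are given in electronic energy at B3LYP-D3(BJ)/def2-SVP in the gas phase, unless something else is named, and a barrier is counted from the separated molecules. The dispersion term of the geometry's own level is taken up at the start: at B3LYP-D3(BJ)/def2-SVP, in electronic energy, the D3(BJ) dispersion term lowers the barrier, counted from the separated molecules, by 10.5 kcal/mol. Next comes the change to a range-separated level with a triple-zeta basis set: going from B3LYP-D3(BJ)/def2-SVP to ωB97X-D/6-311+G(d,p)//B3LYP-D3(BJ)/def2-SVP, in electronic energy in the gas phase, raises the barrier, counted from the separated molecules, by 7.1 kcal/mol. For the remaining level, going from B3LYP-D3(BJ)/def2-SVP to ωB97M-V/def2-TZVP//B3LYP-D3(BJ)/def2-SVP, in electronic energy in the gas phase, raises the barrier, counted from the separated molecules, by 8.2 kcal/mol.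

The barriers themselves are then set side by side. In the calculation, the barrier in electronic energy above the separated molecules in the gas phase, always with the saddle point and the minima on both sides as optimised at B3LYP-D3(BJ)/def2-SVP, comes to 8.2 kcal/mol at B3LYP-D3(BJ)/def2-SVP, 18.7 kcal/mol at B3LYP/def2-SVP, 16.3 kcal/mol at ωB97M-V/def2-TZVP and 15.3 kcal/mol at ωB97X-D/6-311+G(d,p).

What does the level do to the energy of the cyclohexene relative to the two reactants? The geometry's own level yields a reaction energy of -47.5 kcal/mol in electronic energy between the separate, relaxed molecules of the two sides at B3LYP-D3(BJ)/def2-SVP in the gas phase. With the dispersion term left out, the computed value is a reaction energy of -37.6 kcal/mol in electronic energy between the separate, relaxed molecules of the two sides at B3LYP/def2-SVP//B3LYP-D3(BJ)/def2-SVP in the gas phase. The single points on the same set of structures give a reaction energy of -49.2 kcal/mol in electronic energy between the separate, relaxed molecules of the two sides at ωB97X-D/6-311+G(d,p)//B3LYP-D3(BJ)/def2-SVP in the gas phase, and finally a reaction energy of -48.3 kcal/mol in electronic energy between the separate, relaxed molecules of the two sides at ωB97M-V/def2-TZVP//B3LYP-D3(BJ)/def2-SVP in the gas phase.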